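The molecule under discussion is a four-membered ring, `C[C:1]1(C)[CH2:2][N:3](c2cccc(F)c2)[C:8]1=O`. Two methyl groups sit on C1, which also bonds to C2 and to the carbonyl carbon C8; C2 is a methylene carbon, and N3 carries a fluorophenyl group. As drawn, the step runs `C[C:1]1(C)[CH2:2][N:3](c2cccc(F)c2)[C:8]1=O>>C[C:1](C)=[CH2:2].O=[C:8]=[N:3]c1cccc(F)c1`. The step drawn here, read from left to right, is a [2+2] cycloreversion of a beta-lactam to an alkene and an isocyanate. Two ring bonds break, C1-C8 and C2-N3. The other two ring bonds, C1-C2 and N3-C8, each rise to a double bond, and the structures `C=C(C)C` and `O=C=Nc1cccc(F)c1` emerge from the ring.

Several questions are open from the drawing alone. Is there an intermediate on the way, or one saddle point? Which of the two breaking bonds has travelled further at that saddle point? Where does it lie between reactant and products, and how high is it?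

The path has a single stage. For what comes next, the charges are IAO charges and the bond orders are of Wiberg's kind, in the IAO basis, at B3LYP-D3(BJ)/def2-SVP. The ring starts with C1-C8 measuring 1.55 Å at the reactant end of the path and C2-N3 measuring 1.47 Å. The optimised saddle point has C1-C8 at 1.90 Å and C2-N3 at 2.24 Å at the transition state. How far has each bond come? The bond order of C2-N3 at the transition state, 0.21, is smaller than that of C1-C8, 0.44. C1-C8 has covered 51% of the way to its product bond order at the transition state, and C2-N3 has covered 79% of the way to its product bond order. Along the path C1-C8 lags behind C2-N3, with a synchronicity of 0.79 at the transition state. The other two ring bonds show a bond order of 1.36 for C1-C2 at the transition state and a bond order of 1.49 for N3-C8.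

What happens to the charge on N3, the atom that parts from C2? The calculation places a charge of -0.16 e on N3 at the reactant end of the path and a charge of -0.40 e on N3 at the transition state. As for the position of the saddle point, the transition state is late.

There remains the question of height. For the energies, the setting, unless another is named: electronic energy, ωB97M-V/def2-TZVP//B3LYP-D3(BJ)/def2-SVP, the gas phase, with a barrier measured from the minimum at the reactant end of the path. Reaching the saddle point takes a 60.4 kcal/mol barrier at ωB97M-V/def2-TZVP//B3LYP-D3(BJ)/def2-SVP in the gas phase, in electronic energy, above the minimum at the reactant end of the path. The step ends with a reaction energy of 15.2 kcal/mol at ωB97M-V/def2-TZVP//B3LYP-D3(BJ)/def2-SVP in the gas phase, in electronic energy, between the minima at the two ends of the path.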